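In `FC(F)(F)Oc1ccc([C:4]2=[CH:7][C:1](=[O:6])[C:10](=[O:8])[O:3]2)cc1>>FC(F)(F)Oc1ccc([C:4]([CH:7]=[C:1]=[O:6])=[O:3])cc1.[C-:10]#[O+:8]`, the bonds that have to be broken are O3-C10 and C10-C1, and no bond has to be made between atoms that stand apart in the reactant. Every other change is a change of order among atoms already joined.

What does the ring look like? The reactant `[O:6]=[C:1]1[CH:7]=[C:4](c2ccc(OC(F)(F)F)cc2)[O:3][C:10]1=[O:8]` holds a five-membered ring of O3, C4, C7, C1 and C10. C1 and C10 are neighbouring carbonyl carbons, bearing O6 and O8. O3 joins C10 to C4. C4 carries the aryl ring and a double bond to C7, which bears a hydrogen and links back to C1. The aryl ring has the trifluoromethoxy group para to C4.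

Which fragment leaves? In the ring, C10 is bonded to O3, to C1 and doubly to O8. With O3-C10 and C10-C1 broken, C10 holds O8 alone, and that pair departs as carbon monoxide, `[C-:10]#[O+:8]`. C10-O8 rises to a triple bond as drawn, with a formal negative charge on C10 and a formal positive charge on O8.

What becomes of the remaining ring atoms? They stay joined as an open chain, `[O:6]=[C:1]=[CH:7][C:4](=[O:3])c1ccc(OC(F)(F)F)cc1`, running O3, C4, C7, C1 and ending in O6. O3-C4 rises to a double bond, so O3 ends as the ketone oxygen on C4, beside the aryl ring. C7-C4 drops to a single bond. C1-C7 rises to a double bond, and C1, drawn with a double bond to O6 on both sides, becomes the central carbon of a ketene.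

How high is the saddle point of this step, which takes the ring to both products?

Energies are electronic, at B3LYP-D3(BJ)/def2-SVP; the barrier is counted from the minimum at the reactant end of the path; each number in a solvent rests on single points at the gas-phase geometries and is set against the gas phase; 0.5 kcal/mol or less counts as about the same.

For the opening of the ring, the calculation finds a barrier of 28.1 kcal/mol in the gas phase.

The conductor-like model raises the barrier by 3.6 kcal/mol in acetonitrile and raises it by 1.9 kcal/mol in toluene.

SMD raises the barrier by 4.8 kcal/mol in acetonitrile and raises it by 3.0 kcal/mol in toluene.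

The two continuum models part most for acetonitrile: SMD gives a barrier 1.2 kcal/mol higher than the conductor-like model.

Charges are IAO charges.

The labelled atoms are the ring atoms O3, C4, C7, C1 and C10 of the reactant and the carbonyl oxygens O6 and O8: O3-C10 and C10-C1 break, O3-C4 and C1-C7 rise to double bonds, C7-C4 drops to a single bond, C10-O8 rises to a triple bond, and O6-C1 is drawn double on both sides.

The labelled atoms bear about as much charge, whatever its sign, at the transition state as at the reactant end of the path.

Take 100 steps computed alike whose labelled atoms bear about as much charge, signs aside, at the transition state: acetonitrile in the conductor-like model lowers the barrier in 46 of them, leaves it about the same in 36 and raises it in 18; this step is among the 18 with the higher barrier; in SMD acetonitrile raises this step's barrier.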